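Student: How high is the barrier of this step, and what margin do I keep for a further step of its class?

Tutor: The ring in which the bonds change holds five atoms at the saddle point of `C1CC1[N+:3](=[CH2:2])[O-:1].C/[CH:9]=[CH:5]/C=O>>C[C@H:9]1[O:1][N:3](C2CC2)[CH2:2][C@@H:5]1C=O`: O1, N3, C2, C5 and C9. As drawn, from left to right, this step is a 1,3-dipolar cycloaddition of a nitrone to an alkene. The nitrone is `[CH2:2]=[N+:3]([O-:1])C1CC1`. Its C2 is a methylene end, joined by a double bond to N3; N3 carries the formal positive charge and the cyclopropyl group, and O1 on N3 carries the formal negative charge. The alkene is `C/[CH:9]=[CH:5]/C=O`. Its double bond joins C5, which bears the formyl group, to C9, which bears the methyl group. Two bonds form: C2-C5 joins the methylene end to the formyl-bearing carbon, and O1-C9 joins the oxygen to the methyl-bearing carbon. C2-N3 drops to a single bond, and C5-C9 drops to a single bond. The product, `C[C@H:9]1[O:1][N:3](C2CC2)[CH2:2][C@@H:5]1C=O`, holds a new ring with O1 and N3 neutral and side by side, and C5 and C9 are now stereocentres, each with one hydrogen. The two barriers told here count from the separated molecules; in this class two molecules meet at the saddle point; all at B3LYP-D3(BJ)/def2-SVP in the gas phase, the geometries and harmonic frequencies too. The transition state computed for this step is the exo one. Vibrations keep half a quantum each even at absolute zero: the zero-point energy; its change on the way to the saddle point goes into the barrier. +1.7 kcal/mol: that is the correction of this step, whose barrier is 8.8 kcal/mol in electronic energy and 10.5 kcal/mol with zero-point energy. 319 steps counted for the class: a median correction of +1.6 kcal/mol, four in five between +1.2 kcal/mol and +1.9 kcal/mol; this step's correction lies inside that range. With 1.6 kcal/mol added, the electronic barrier met the barrier with zero-point energy within 0.4 kcal/mol in at least four of five counted steps; the same serves for a further step of the class. Tried on this step: 8.8 kcal/mol and 1.6 kcal/mol add up to 10.4 kcal/mol; the calculation gives 10.5 kcal/mol: 0.1 kcal/mol off, inside the margin.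

How often such an estimate holds was counted on some computed cases of the class; for further cases it may hold less often.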